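Before any number is allowed in, the drawing has to be read with care: `N#CC[C:5]#[N+:1][S-:9].C1C[C:4](=[O:6])CCO1>>N#CC[C:5]1=[N:1][S:9][O:6][C:4]12CCOCC2`. Of the two molecules, partner A is `N#CC[C:5]#[N+:1][S-:9]`, which bears N1, C5 and S9, and partner B is `[O:6]=[C:4]1CCOCC1`, which bears C4 and O6. On C5 sits a methylene group, and that methylene group carries a cyano group. C5 is triply bonded to N1, and N1 is bonded to S9; N1 bears the formal positive charge, S9 the formal negative one. Partner B is a six-membered ring holding a ketone group and an ether oxygen. C4 is its carbonyl carbon, with a methylene group on each side, and from C4 each way round the ring passes through two methylene groups to reach the ether oxygen.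

As drawn, from left to right, this step is a 1,3-dipolar cycloaddition of a nitrile sulfide to a carbonyl group. This way round is computed here as a rival to the other one; whether partners of these two kinds take it in an experiment is not said here.

The labels settle what has to happen: C5-C4 forms and S9-O6 forms. C4-O6 drops to a single bond, and C5-N1 is drawn triple on the left and double on the right. The product carries a new five-membered ring, spiro-joined to the old one.

What does the drawing leave open? How long are the new contacts at the saddle point? The optimised structure, with a single imaginary frequency of 408i cm-1, has lengths of 2.01 Å for C5-C4 and 2.48 Å for S9-O6 at the transition state. A length alone is hard to judge, and the other end of the path is needed beside it: there the calculation has C5-C4 at 1.54 Å at the product end of the path and S9-O6 at 1.71 Å.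

How far have the bonds changed? Here charges are IAO charges and bond orders are Wiberg bond orders in the IAO basis, at B3LYP-D3(BJ)/def2-SVP. The saddle point has C5-C4 with a bond order of 0.41 at the transition state and S9-O6 with a bond order of 0.25. On average the two forming bonds stand at 36% of their change in bond order. Where between the two ends does that put the structure? The transition state is early, and along the path the bonds change in one stage.

Which partner gives electrons? Partner A has given up 0.19 e of charge at the transition state, and partner B has taken up 0.19 e of charge at the transition state. Do the frontier orbitals single out one direction? The gap from the HOMO of partner A to the LUMO of partner B at B3LYP-D3(BJ)/def2-SVP, 5.6 eV, and the gap from the HOMO of partner B to the LUMO of partner A at B3LYP-D3(BJ)/def2-SVP, 5.7 eV, are about the same.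

Now the energies, and here barriers are counted from the separated molecules; unless something else is named they are given in electronic energy, in the gas phase, at M06-2X/def2-TZVP//B3LYP-D3(BJ)/def2-SVP. How firmly can the height of the barrier be stated? With the saddle point and the minima on both sides kept as optimised at B3LYP-D3(BJ)/def2-SVP, the barrier in electronic energy above the separated molecules in the gas phase comes to 14.1 kcal/mol at B3LYP-D3(BJ)/def2-SVP, 22.8 kcal/mol at B3LYP/6-31G(d), 15.2 kcal/mol at PBE0-D3(BJ)/def2-TZVP, 18.2 kcal/mol at ωB97X-D/def2-SVP and 20.7 kcal/mol at M06-2X/def2-TZVP.

What does it cost to bend each partner into shape? The electronic distortion energy of partner A at B3LYP-D3(BJ)/def2-SVP in the gas phase, 19.2 kcal/mol, is larger than that of partner B, 13.5 kcal/mol. The balance with the attraction between the partners is this: the 19.2 kcal/mol of electronic energy to distort partner A, the 13.5 kcal/mol of electronic energy to distort partner B and the electronic interaction energy of -18.6 kcal/mol between them add up to the barrier of 14.1 kcal/mol in electronic energy above the separated molecules at B3LYP-D3(BJ)/def2-SVP in the gas phase.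

Where does the step end? The calculation places it at a reaction energy of -26.6 kcal/mol in electronic energy between the separate, relaxed molecules of the two sides at M06-2X/def2-TZVP//B3LYP-D3(BJ)/def2-SVP in the gas phase.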